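`C=[C:8]=[C:2](O)[CH:3](N)[OH:6]`

Take C8-O6 and C3-O6, the bonds that have to be made and broken, and find their atoms in the reaction as drawn: `C=[C:8]=[C:2](O)[CH:3](N)[OH:6]>>C=[C:8]([OH:6])/[C:2](O)=[CH:3]/N`. The steps of one class all share one pattern of changing bonds between the same elements; in this step a carbon-oxygen bond forms, a carbon-oxygen bond breaks, a carbon-carbon single bond becomes a double bond and a carbon-carbon double bond becomes a single bond; the members are steps that start from one molecule, taken from two public data sets and computed anew. In the steps of one class the same bonds change and the same ones share an atom; the members have at most 10 non-hydrogen atoms.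

What is the reactant? You are looking at an allene: a methylene carbon is double-bonded to C8, and C8 is double-bonded to C2. C8 bears nothing beyond those two double bonds, while C2 carries a hydroxyl group and a single bond to C3. What sits on C3? Count three things besides C2: a hydrogen, an amino group and the hydroxyl group whose oxygen is O6. That oxygen is the atom to watch. The C3-O6 bond breaks and the C8-O6 bond forms. C2-C8 drops to a single bond, and C2-C3 rises to a double bond. Which atoms make up the ring at the saddle point? C8, C2, C3 and O6 form a ring of four atoms there. And what is new in the product? It is a diene in which C8 now bears the hydroxyl group of O6, and across the new C2-C3 double bond the amino group on C3 stands opposite C8.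

On geometries from B3LYP-D3(BJ)/def2-SVP throughout: electronic energies in the gas phase, with barriers from the minimum at the reactant end of the path. From M06-2X/def2-TZVP to ωB97M-V/def2-TZVP this step's barrier goes from 55.6 kcal/mol to 51.9 kcal/mol: by -3.7 kcal/mol. The class's own record, 302 steps computed alike: a median move of -3.6 kcal/mol, eight of ten from -4.7 kcal/mol to -2.9 kcal/mol: this step lies inside that span. Take the barrier at M06-2X/def2-TZVP of a next step computed alike and add the median of its class; the barrier at ωB97M-V/def2-TZVP should lie within 1.1 kcal/mol of that: the sum lay that near in eight of ten or more of the steps counted. If nothing is added, this step's barrier at M06-2X/def2-TZVP is 3.7 kcal/mol off the one at ωB97M-V/def2-TZVP; the sum with the median, 52.0 kcal/mol, is 0.1 kcal/mol off, within the allowance. This step is one of the 302 steps counted.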